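Two features of the pyrone `O=c1o[cH:4][c:6](C(F)(F)F)[cH:7][cH:9]1` lie beside its reacting carbons: C4 carries the ring oxygen and C9 the ring carbonyl carbon, while the trifluoromethyl group sits on C6, next to C4. The alkyne `CS[C:2]#[CH:5]` has a methylthio group on C2 and a hydrogen on C5. In `O=c1o[cH:4][c:6](C(F)(F)F)[cH:7][cH:9]1.CS[C:2]#[CH:5]>>CS[C:2]1=[CH:5][C@H:9]2C(=O)O[C@@H:4]1[C:6](C(F)(F)F)=[CH:7]2` the new bonds C9-C5 and C4-C2 form across the pyrone ring, and a bicyclic product closes. The other member of the pair is the hydrogen member, with acetylene, `[CH:5]#[CH:2]`, as partner. The one change is the group on C2, an atom that receives a new bond.

The forecaster reasoned that the ring carbonyl and the trifluoromethyl group would pull electron density out of the diene. Such a diene should want an electron-rich partner, and bare acetylene should be a poor one. The forecaster argued that sulfur lone pairs would conjugate with the triple bond and raise its occupied pi orbital. The forecaster mistook the carbon bearing sulfur for the nucleophilic end, which in this alkyne is the far carbon, C5, and on that premise expected C2 to meet the most electrophilic point of the diene at C4. The forecaster concluded that the methylthio member would have the clearly lower barrier and put a figure on the gap.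

What follows is electronic energy at ωB97M-V/def2-TZVP on geometries from B3LYP-D3(BJ)/def2-SVP in the gas phase wherever nothing else is named, with each barrier counted from the separated molecules. On the direction of the effect, the blind forecast that the methylthio member would have the lower barrier holds: the barrier in electronic energy above the separated molecules at ωB97M-V/def2-TZVP//B3LYP-D3(BJ)/def2-SVP in the gas phase for the hydrogen member, 22.6 kcal/mol, is higher than that for the methylthio member, 20.3 kcal/mol. In the calculation, the barrier in electronic energy above the separated molecules at ωB97M-V/def2-TZVP//B3LYP-D3(BJ)/def2-SVP in the gas phase of the methylthio member lies 2.3 kcal/mol below that of the hydrogen member. The blind forecast of 4.0 kcal/mol for the gap by which the methylthio member would lie below the other, both barriers taken in electronic energy above the separated molecules at ωB97M-V/def2-TZVP//B3LYP-D3(BJ)/def2-SVP in the gas phase, came out 1.7 kcal/mol too large, which counts as a hit. Beside these stands a second pair of barriers: the barrier in electronic energy above the separated molecules at B3LYP-D3(BJ)/def2-SVP in the gas phase for the methylthio member, 15.8 kcal/mol, is lower than that for the hydrogen member, 18.4 kcal/mol.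

Now the two transition states. The charges are IAO charges and the bond orders are of Wiberg's kind, in the IAO basis, at B3LYP-D3(BJ)/def2-SVP. The transition state is early in both members. The changed group stands on C2. The bond to ask about next is C4-C2, with C9-C5 beside it. C9-C5 and C4-C2 are about equally far along at the transition state of the methylthio member. How evenly the two forming bonds change is the next matter: the synchronicity at the transition state of the methylthio member, 0.98, is larger than that at the transition state of the hydrogen member, 0.91. Beyond that, the two members are about the same in the mean share of their change in bond order that the two forming bonds have made, the charge on C9, the charge on C4 and the charge on C2, all at the transition state. The step also has an end point to compare: the reaction energy in electronic energy between the separate, relaxed molecules of the two sides at ωB97M-V/def2-TZVP//B3LYP-D3(BJ)/def2-SVP in the gas phase for the methylthio member, -42.6 kcal/mol, is lower than that for the hydrogen member, -41.0 kcal/mol.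

C5 is the alkyne carbon bonded to C2, the atom that carries the changed group. In the calculation, the charge on C5 at the transition state of the hydrogen member, -0.17 e, is more positive than that at the transition state of the methylthio member, -0.23 e. Does the charge on C5 at the transition state go along with the barrier?

In this pair the lower barrier in electronic energy above the separated molecules at ωB97M-V/def2-TZVP//B3LYP-D3(BJ)/def2-SVP in the gas phase goes with the more negative charge on C5 at the transition state.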